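The four-membered ring of `CC[C:7]1(C)[CH2:3][C:4](=O)[CH2:5]1` has a quaternary carbon, C7, carrying an ethyl and a methyl group, and a carbonyl carbon, C4, carrying the oxygen; the methylene carbons C3 and C5 each link C7 to C4. The step as drawn: `CC[C:7]1(C)[CH2:3][C:4](=O)[CH2:5]1>>CC[C:7](C)=[CH2:5].O=[C:4]=[CH2:3]`. As drawn, from left to right, this step is a [2+2] cycloreversion of a cyclobutanone to a ketene and an alkene. C3-C7 breaks and C5-C4 breaks, which opens the ring into two molecules. C3-C4 rises to a double bond, giving the ketene `[CH2:3]=[C:4]=O`, in which C4 bears the oxygen and C3. C7-C5 rises to a double bond, giving the alkene `[CH2:5]=[C:7](C)CC`, in which C7 bears the ethyl and methyl groups and C5 is a methylene end. Gas phase, electronic energies, barriers from the reactant at its lowest located minimum; the geometries come from B3LYP-D3(BJ)/def2-SVP. -0.3 kcal/mol: by so much this step's barrier moves from B3LYP/def2-SVP, 44.5 kcal/mol, to B3LYP-D3(BJ)/def2-SVP, 44.2 kcal/mol. The moves of 53 steps computed alike in its class have the median -0.7 kcal/mol; between -1.2 kcal/mol and -0.3 kcal/mol fall eight of ten moves: this step lies at the upper edge of that span. For a next step computed alike, put the B3LYP-D3(BJ)/def2-SVP barrier at the B3LYP/def2-SVP barrier plus the class's median, allowance 0.5 kcal/mol: for eight of ten or more of the counted steps the allowance was enough. This step's own two misses: 0.3 kcal/mol with nothing added, 0.4 kcal/mol with the median added (43.8 kcal/mol against 44.2 kcal/mol); the second is within the allowance; for this one step adding the median widens the miss. The 53 steps counted include this step.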